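`CC[N:4]1N=C(C)C[C@:1]1(C)[C:3]([NH:5][c:6]1ccc(C#N)c(C(F)(F)F)c1)=[O:7]`

The pyrazoline ring, with its ethyl group on N4, its methyl group on the imine carbon and its methyl group on C1, keeps the same bonds and the same stereocentre on both sides of the step, and the benzene ring keeps its cyano and trifluoromethyl groups in the same places. The whole molecule is this one: `CC[N:4]1N=C(C)C[C@:1]1(C)[C:3]([NH:5][c:6]1ccc(C#N)c(C(F)(F)F)c1)=[O:7]`. The motion is a turn around the bond from carbon to nitrogen of an N-aryl amide. The carbonyl carbon C3 carries O7, the ring carbon C1 and N5, while N5 carries H5 and the aromatic carbon C6. The source of the energies and coordinates is OrbMol v2, which is a neural network potential. On one flank of the moving bond stands the quaternary centre C1, which holds N4, a methyl group and a ring methylene. On the other flank stands the benzene ring, with the cyano group on the carbon opposite C6 and the trifluoromethyl group beside the cyano group.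

The drawing leaves several matters open. Which atom on N5 faces O7 at each end? How far do the torsions about C3-N5 travel? Does N5 keep its three bonds in one plane at the top of the barrier? Does C3-N5 stretch there, and does C3-C1 respond? Do the groups on either side stay still? How large is the barrier, and which minimum lies lower?

The reading starts with the atoms on N5. C6 and H5 trade places: C6 is on the side of O7 in the first minimum, H5 in the second minimum. At the transition state the torsion angle O7-C3-N5-H5 comes to 69°; it is about 180° in the first minimum and about 5° in the second minimum. The torsion O7-C3-N5-C6 reads -64° at the transition state, against about -5° in the first minimum and about -175° in the second minimum. At the saddle point C6 and H5 straddle the carbonyl plane and lean toward O7. Attention then moves to N5 itself and to the bonds at C3. The sum of the three bond angles at N5 is 360° in the first minimum, about 340° at the saddle and 360° in the second minimum. C3-N5 moves from 1.37 Å through 1.45 Å in the transition structure to 1.38 Å. C3-C1 passes from 1.54 Å through 1.52 Å in the transition structure to 1.53 Å. Beyond C3 and N5 lie the neighbouring groups. The group joined through C1-C3 turns as well. The torsion N4-C1-C3-O7 reads 117° at the saddle, against about 85° in the first minimum and about -160° in the second minimum. The group joined through N5-C6 turns as well.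

The shapes at the three points are now in hand. OrbMol v2 was trained to match ωB97M-V/def2-TZVPD. The energies come from the same source. The scale is gas-phase electronic energy, from the starting minimum. The step forward crosses a barrier of 12.3 kcal/mol. The path started from a single starting conformer. Counted from the start, the final form is 1.5 kcal/mol higher, and that form faces a barrier of 10.8 kcal/mol for the way back. Just one of the two paths over the top was calculated.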